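`C=[C:2](/[N:9]=[C:5](\N)O)[OH:7]`

One bond has to be made, C5-O7, and one has to be broken, C2-O7, in the reaction `C=[C:2](/[N:9]=[C:5](\N)O)[OH:7]>>C=[C:2]=[N:9][C:5](N)(O)[OH:7]`. Steps of two public data sets, computed anew, with the same pattern of forming, breaking and order-changing bonds between the same elements make up its class. The reactant is an open chain of seven heavy atoms: three carbons, two nitrogens and two oxygens. Its terminal methylene group is doubly bonded to C2, and C2 also carries the hydroxyl group of O7 and the nitrogen N9. The methylene carbon, C2 and O7 make up an enol unit. N9 bears no hydrogen; it is joined to C2 by a single bond and to C5 by a double bond. C5 has two further neighbours, an amino group and a second hydroxyl group, whose oxygen carries no label. The six hydrogens sit two on the methylene carbon, two on the amino nitrogen and one on each oxygen, and no atom in either structure bears a formal charge. Reactant and product are isomers. In the step O7 passes with its hydrogen from C2 to C5, the two carbons that flank N9, and no bond to hydrogen changes. C5-N9 drops to a single bond, and C2-N9 rises to a double bond. The methylene group, the amino group and the second hydroxyl group keep their bonds. At the saddle point C2, N9, C5 and O7 form a ring of four atoms. The product has two cumulated double bonds running from the methylene carbon through C2 to N9, and C2 now has two neighbours. C5 now bears four singly bonded atoms: N9, the amino nitrogen and two hydroxyl oxygens, one of them O7. Gas phase, electronic energies, barriers from the minimum at the reactant end of the path; the geometries come from B3LYP-D3(BJ)/def2-SVP. Between B3LYP/def2-SVP and B3LYP-D3(BJ)/def2-SVP this step's barrier moves by -0.3 kcal/mol: from 65.4 kcal/mol to 65.1 kcal/mol. In its class, 72 steps computed alike, the same change comes to -0.7 kcal/mol in the median and to between -1.3 kcal/mol and -0.2 kcal/mol in eight of ten: this step lies inside that span. For a next step of this class computed alike: add the class's median to the barrier at B3LYP/def2-SVP and allow for 0.6 kcal/mol: in eight of ten or more of these steps the sum lay that near the barrier at B3LYP-D3(BJ)/def2-SVP. On this step itself 65.4 kcal/mol with the median added gives 64.7 kcal/mol, 0.4 kcal/mol from the 65.1 kcal/mol at B3LYP-D3(BJ)/def2-SVP: within that allowance; with nothing added the two barriers lie 0.3 kcal/mol apart; this step is one of the 72 steps counted.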